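Which bonds have to be made and which lost in `CN(C)/[CH:2]=[CH:1]/COC/[CH:6]=[CH:9]/[CH:7]=[CH2:8]>>CN(C)[C@H:2]1[CH2:8][CH:7]=[CH:9][C@@H:6]2COC[C@@H:1]21`? As drawn, from left to right, this step is an intramolecular Diels-Alder reaction.

Two bonds have to be made, C8-C2 and C6-C1. No bond is lost outright: C2-C1, C8-C7 and C9-C6 each drops to a single bond, and C7-C9 rises to a double bond. The reactant is an open-chain ether. One arm of its oxygen is a methylene group joined to C1, and C1 is double-bonded to C2, which bears a dimethylamino group. The other arm is a methylene group joined to C6, the end of a conjugated diene: C6 is double-bonded to C9, C9 is singly bonded to C7, and C7 is double-bonded to the terminal methylene carbon C8. Both C2-C1 and C9-C6 are drawn trans. The product is bicyclic. A six-membered carbocycle runs through C1, C2, C8, C7, C9 and C6, with its one double bond at C7-C9. A five-membered ring runs through C1, C6, the two methylene groups and the oxygen, and shares C6-C1 with the carbocycle. In the product C8 is a ring methylene group, and C1, C2 and C6 each carry one hydrogen and are drawn as stereocentres.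

Both levels are run on one set of geometries, from B3LYP-D3(BJ)/def2-SVP; by reaction energy is meant the difference between the reactant and the product, each at its lowest located minimum; all energies are electronic energies in the gas phase. From M06-2X/def2-TZVP to ωB97M-V/def2-TZVP this step's reaction energy goes from -28.5 kcal/mol to -32.2 kcal/mol, a shift of -3.7 kcal/mol. In this class, with 360 steps counted, the shift has its median at -3.2 kcal/mol; -4.0 kcal/mol to -2.5 kcal/mol holds eight of ten; this step is among those counted and lies inside that span. With a further step of this class in hand, the reaction energy at ωB97M-V/def2-TZVP is estimated as the one at M06-2X/def2-TZVP less 3.2 kcal/mol, with a margin of 0.8 kcal/mol, that span's farthest reach from its median; that margin is on the change of level alone. This step by the rule: -28.5 kcal/mol less 3.2 kcal/mol comes to -31.7 kcal/mol; at ωB97M-V/def2-TZVP the calculation gives -32.2 kcal/mol, 0.5 kcal/mol away, inside the margin.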